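`[CH:1]#[N+:3][CH2-:9].CC(=O)N(C)C[C:2]#[CH:4]>>CC(=O)N(C)C[C:2]1=[CH:4][CH2:9][N:3]=[CH:1]1`

`[CH:1]#[N+:3][CH2-:9].c1ccc(CC[C:2]#[CH:4])cc1>>c1ccc(CC[C:2]2=[CH:4][CH2:9][N:3]=[CH:1]2)cc1`

Read from left to right, both reactions drawn here are of one class: each is a 1,3-dipolar cycloaddition of a nitrile ylide to an alkyne.

Both reactions share the nitrile ylide, a three-atom chain in which C1, a carbon carrying one hydrogen, is triple-bonded to the positively charged N3, and N3 carries the negatively charged methylene carbon C9. The partner in both is a terminal alkyne, with C4 as the carbon carrying hydrogen and C2 as the internal carbon. In each reaction two bonds form, C1-C2 and C9-C4, and no bond is drawn as breaking. C2-C4, a triple bond in the alkyne, is a double bond in the product, and the carbon-nitrogen triple bond of the ylide is a double bond there too. In both alkynes C2 carries a methylene carbon, and the one changed group sits on that methylene: the methylene lies between the group and C2, a reacting atom, and the group holds no reacting atom itself. In the acetyl(methyl)amino member this group is a nitrogen bearing a methyl and an acetyl group; in the benzyl member it is a methylene carbon bearing a phenyl ring. Each product is a five-membered ring running C2, C4, C9, N3, C1, and the side chain stays on C2.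

The level B3LYP-D3(BJ)/def2-SVP and the gas phase apply to every barrier here; at 1.0 kcal/mol or less a gap counts as too close to call; both kinds of energy are computed on one set of geometries, optimised at B3LYP-D3(BJ)/def2-SVP, with the harmonic frequencies from there; the zero of both barriers is the separated molecules; the free energies are for 298.15 K, each molecule taken as an ideal gas at 1 atm; at the saddle point the two molecules move as one: of two molecules' translation and rotation only one molecule's is left, and the free energy counts that loss where the electronic energy does not. For the acetyl(methyl)amino member the barrier in electronic energy is 3.8 kcal/mol, for the benzyl member it is 5.4 kcal/mol: the acetyl(methyl)amino member has the lower barrier, by 1.6 kcal/mol. The acetyl(methyl)amino member's barrier stands at 16.6 kcal/mol and the benzyl member's at 18.8 kcal/mol in free energy: the acetyl(methyl)amino member has the lower barrier, by 2.2 kcal/mol. The acetyl(methyl)amino member's barrier moves by +12.8 kcal/mol from electronic energy to free energy, the benzyl member's by +13.4 kcal/mol; the benzyl member's barrier less the acetyl(methyl)amino member's makes a gap of +1.6 kcal/mol before the change and of +2.2 kcal/mol after, a move of 0.6 kcal/mol. Across 136 counted pairs of 153 reactions in this class, a single barrier moves by a median of 12.6 kcal/mol, the gap of a pair by a median of 0.5 kcal/mol, signs left aside; eight of ten gaps stay within 1.1 kcal/mol; among the 99 pairs with a called gap in electronic energy the order is the same in free energy for 86, the other way round for 1 and too close to call for 12; the count takes in this pair too. Turning to a further pair of the class, the gap in electronic energy stands for the gap in free energy, give or take 1.1 kcal/mol in eight cases of ten; a barrier by itself moves by 12.6 kcal/mol in the median, at least twice as far as a gap (0.5 kcal/mol); how true the harmonic treatment is lies outside these numbers. With 0.6 kcal/mol, the move of this pair's gap lies within the allowance of 1.1 kcal/mol; the order of the two holds, with the acetyl(methyl)amino member the lower in electronic energy as in free energy.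

How often such an estimate holds was counted on some computed cases of the class; for further cases it may hold less often.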